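Let us put the step on the board and look at it slowly: `Fc1ccc(/[CH:4]=[CH:9]/[CH:7]=[CH2:1])cc1.N#C/[CH:6]=[CH:3]/Cl>>N#C[C@H:6]1[C@@H:4](c2ccc(F)cc2)[CH:9]=[CH:7][CH2:1][C@@H:3]1Cl`. We begin with what sits on the reacting atoms. C4 carries the fluorophenyl ring, and C1 is a bare methylene end, with C9 and C7 between them in the chain of four carbons. On the other partner, C6 carries the cyano group and C3 carries the chlorine.

The step drawn here, read from left to right, is a Diels-Alder reaction.

Reading the two sides against each other, we see two bonds form, C1-C3 and C4-C6. C7-C9 rises to a double bond, while C1-C7, C9-C4 and C3-C6 each drop to a single bond. The drawn product holds a carbocycle of six members. At the saddle point the reacting atoms form a ring of six atoms, and the arrangement is endo.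

The saddle point and the minima on both sides were optimised at B3LYP-D3(BJ)/def2-SVP, and every other level we name is a single point on those geometries. So we have some questions for the board. How high is the barrier at each level? How far apart do the levels put it? And what energy separates the two sides of the step?

Energies are given in electronic energy at B3LYP-D3(BJ)/def2-SVP in the gas phase and a barrier is counted from the separated molecules, unless something else is named.

We take the shifts first, each measured from the geometry's own level. For the first single point, set against B3LYP-D3(BJ)/def2-SVP, B3LYP/6-31G(d)//B3LYP-D3(BJ)/def2-SVP raises the barrier, counted from the separated molecules, by 11.4 kcal/mol; both barriers are in electronic energy in the gas phase. Next, set against B3LYP-D3(BJ)/def2-SVP, M06-2X/6-311+G(d,p)//B3LYP-D3(BJ)/def2-SVP raises the barrier, counted from the separated molecules, by 3.3 kcal/mol; both barriers are in electronic energy in the gas phase. For the third, set against B3LYP-D3(BJ)/def2-SVP, ωB97X-D/def2-SVP//B3LYP-D3(BJ)/def2-SVP raises the barrier, counted from the separated molecules, by 4.4 kcal/mol; both barriers are in electronic energy in the gas phase.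

Now we write up the barriers themselves, with the geometry's own level at the head of the row. In the calculation, on the geometries optimised at B3LYP-D3(BJ)/def2-SVP, the saddle point's and those of the minima on both sides, the barrier in electronic energy above the separated molecules in the gas phase comes to 11.3 kcal/mol at B3LYP-D3(BJ)/def2-SVP, 22.7 kcal/mol at B3LYP/6-31G(d), 14.6 kcal/mol at M06-2X/6-311+G(d,p) and 15.7 kcal/mol at ωB97X-D/def2-SVP.

That leaves the two ends of the step, in the same order of levels.

The geometry's own level comes with a reaction energy that comes to -42.0 kcal/mol between the separate, relaxed molecules of the two sides, in electronic energy at B3LYP-D3(BJ)/def2-SVP in the gas phase. The first single point carries a reaction energy that comes to -30.0 kcal/mol between the separate, relaxed molecules of the two sides, in electronic energy at B3LYP/6-31G(d)//B3LYP-D3(BJ)/def2-SVP in the gas phase. Next on the board comes a reaction energy that comes to -46.9 kcal/mol between the separate, relaxed molecules of the two sides, in electronic energy at M06-2X/6-311+G(d,p)//B3LYP-D3(BJ)/def2-SVP in the gas phase. The third entry is a reaction energy that comes to -50.6 kcal/mol between the separate, relaxed molecules of the two sides, in electronic energy at ωB97X-D/def2-SVP//B3LYP-D3(BJ)/def2-SVP in the gas phase.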